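The forecaster thought at once of a cycloaddition in which two molecules close one ring in a single event. The drawn structures show what has to happen. In `[CH:8]#[N+:3][NH-:4].C[C:7](C)=[CH2:1]>>C[C:7]1(C)[CH:8]=[N:3][NH:4][CH2:1]1` the carbon end C8 of the three-atom chain C8, N3, N4 meets C7, the alkene carbon that carries two methyl groups, and the C8-C7 bond forms. The nitrogen end N4, which carries a hydrogen and a formal negative charge, meets the methylene carbon C1, and the N4-C1 bond forms. The product `CC1(C)C=NNC1` is a ring of five atoms as drawn, with both methyl groups on one ring carbon next to the carbon-nitrogen double bond.

The forecaster reasoned that no bond is broken outright, so that the reaction should give off a great deal of energy. From that it inferred that the transition state would come early, and it expected both new bonds to be still long there. The forecaster argued that the two methyl groups on the alkene carbon would push the carbon end of the chain away. It therefore expected the bond to that carbon to be the longer of the two, and it expected the bond from nitrogen to the methylene carbon to be the shorter. The forecaster judged additions of this kind to be easy by nature. It also thought that this way of joining the ends should cost somewhat more than the same chain with a plain alkene would. Its guessed barrier was placed on those two considerations.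

Now to the calculation. To fix the names, partner A is `[CH:8]#[N+:3][NH-:4]`, which bears N3, N4 and C8, and partner B is `[CH2:1]=[C:7](C)C`, which bears C1 and C7. The reacting atoms C8, N3, N4, C1 and C7 form a ring of five atoms at the saddle point, and the path has a single stage. The vibration that carries the system over the top appears as a single imaginary frequency of 407i cm-1.

The geometry at the top is the thing a chemist wants to see next, starting with the carbon-carbon contact. The optimised saddle point has a C8-C7 distance of 2.29 Å at the transition state. On that contact, the forecast of 2.40 Å for C8-C7 is 0.11 Å longer than the calculated value and counts as a hit. For scale, the finished ring shows a C8-C7 distance of 1.52 Å at the product end of the path. The nitrogen end comes next, and there the structure has an N4-C1 distance of 2.41 Å at the transition state. The forecast of 2.20 Å for N4-C1 is 0.21 Å shorter than the calculated value. The guess that N4-C1 would be the shorter of the two new bonds at the transition state does not hold: it is the longer. In the finished ring the same pair of atoms stands at an N4-C1 distance of 1.47 Å at the product end of the path.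

Lengths are one way of asking how much bonding is there; bond orders are another. A word on definitions: by bond order is meant the Wiberg bond order in the IAO basis, by charge the IAO charge, at B3LYP-D3(BJ)/def2-SVP. For the two new bonds, the bond order of C8-C7 at the transition state, 0.26, and that of N4-C1, 0.24, are about the same. Counted as progress, on average the two forming bonds stand at 25% of their change in bond order at the transition state. The old multiple bonds can be asked the same question: the alkene keeps a C7-C1 bond order of 1.63, and the chain keeps a C8-N3 bond order of 2.11. As to where the saddle point lies along the way, the blind forecast that the transition state would be early holds: the transition state is early.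

What does it cost to bring the two molecules to this geometry? The energies need a convention: unless something else is named, an energy here is an electronic energy with zero-point energy at ωB97M-V/def2-TZVP on geometries from B3LYP-D3(BJ)/def2-SVP in the gas phase, and a barrier is counted from the separated molecules. Splitting the climb into bending each molecule and letting them interact, the electronic distortion energy of partner A at B3LYP-D3(BJ)/def2-SVP in the gas phase, 12.6 kcal/mol, is larger than that of partner B, 6.1 kcal/mol. Against that cost stands an electronic interaction energy of -10.3 kcal/mol between the two distorted partners at the transition state at B3LYP-D3(BJ)/def2-SVP in the gas phase. The ring closure as a whole comes with a -59.3 kcal/mol reaction energy in electronic energy with zero-point energy between the separate, relaxed molecules of the two sides at ωB97M-V/def2-TZVP//B3LYP-D3(BJ)/def2-SVP in the gas phase. Different functionals were tried on one and the same geometry, and the barrier in electronic energy with zero-point energy above the separated molecules in the gas phase, always with the saddle point and the minima on both sides as optimised at B3LYP-D3(BJ)/def2-SVP, comes to 9.9 kcal/mol at B3LYP-D3(BJ)/def2-SVP, 12.0 kcal/mol at B3LYP-D3(BJ)/def2-TZVP, 11.1 kcal/mol at PBE0-D3(BJ)/def2-TZVP, 15.0 kcal/mol at ωB97X-D/def2-TZVP and 13.2 kcal/mol at ωB97M-V/def2-TZVP. The climb to the saddle point comes out as a barrier of 13.2 kcal/mol in electronic energy with zero-point energy above the separated molecules at ωB97M-V/def2-TZVP//B3LYP-D3(BJ)/def2-SVP in the gas phase. For this height, the blind forecast of 12.5 kcal/mol for the barrier in electronic energy with zero-point energy above the separated molecules at ωB97M-V/def2-TZVP//B3LYP-D3(BJ)/def2-SVP in the gas phase lies 0.7 kcal/mol under the calculated value and counts as a hit.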